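How does the peracid in this reaction hand an oxygen to the vinyl group, and how high is the barrier on the way?

Let us start from the drawing: `N#Cc1cccc([CH:5]=[CH2:7])c1.C[C:6](=[O:10])[O:2][OH:9]>>N#Cc1cccc([C@H:5]2[CH2:7][O:9]2)c1.C[C:6]([OH:10])=[O:2]`. C5 carries the benzene ring, and that ring bears a cyano group at the meta position. C7 is the methylene end of the double bond C7-C5. In the second molecule O9 carries H9 and is joined to O2. O2 sits on the carbonyl carbon C6, which also holds O10 and a methyl group. As drawn, from left to right, this step is an epoxidation of an alkene by a peracid (the Prilezhaev reaction). Reading the two sides against each other, C7-O9, C5-O9 and H9-O10 form, while O9-H9 and O9-O2 break. C7-C5 drops to a single bond, C6-O10 drops to a single bond and O2-C6 rises to a double bond. So O9 leaves the peracid for the two alkene carbons, and H9 ends on O10.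

What would one expect from these structures alone? The forecaster reasoned that the cyano group would draw electron density from the vinyl group and weaken the push of the double bond onto O9. It expected that weakness to raise the barrier somewhat. The forecaster thought that H9 would move from O9 to O10 once the oxygen transfer had progressed, so that C7-O9 should change earlier than O9-H9. The forecaster concluded that a weaker nucleophile would shift the transition state later, so that it should be central. The forecaster pictured everything passing through a single transition state, in one stage.

Now to the calculation. Here the level is B3LYP-D3(BJ)/def2-SVP in the gas phase, energies are told in electronic energy and a barrier is measured from the complex of the two partners, save where something else is named, and the bond orders are of Wiberg's kind, in the IAO basis. Take the atoms around O9, and H9 with them: at 2% of the stretch of the path in which the bonds change, the electronic energy at B3LYP-D3(BJ)/def2-SVP in the gas phase is 11.8 kcal/mol above the complex of the two partners, with C7-O9 at 2.30 Å (bond order 0.07), C5-O9 at 2.58 Å (0.04), H9-O10 at 1.72 Å (0.11), O9-H9 at 0.99 Å (0.74), O9-O2 at 1.48 Å (0.91).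

Where does the transition state lie? The transition state is reached at 36% of the stretch of the path in which the bonds change. Look again at O9 and its neighbours: at 36% of the stretch of the path in which the bonds change, the electronic energy at B3LYP-D3(BJ)/def2-SVP in the gas phase is 22.5 kcal/mol above the complex of the two partners, with C7-O9 at 1.89 Å (bond order 0.42), C5-O9 at 2.29 Å (0.21), H9-O10 at 1.62 Å (0.16), O9-H9 at 1.01 Å (0.70), O9-O2 at 1.83 Å (0.51). Compared bond by bond, at the transition state, C7-O9 is further along than C5-O9, and H9-O10 and O9-H9 are about equally far along at the transition state. The blind forecast that the transition state would be central does not hold: the several forming and breaking bonds have made 28% of their change in bond order at the transition state, on average: by that measure (under 40% early, over 60% late) it is early; where it lies on the way, in per cent of the stretch, is another measure.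

How high is that climb? The calculation gives a barrier that comes to 32.5 kcal/mol in electronic energy above the complex of the two partners at ωB97M-V/def2-TZVP//B3LYP-D3(BJ)/def2-SVP in the gas phase. Next to it stands a barrier that comes to 22.5 kcal/mol in electronic energy above the complex of the two partners at B3LYP-D3(BJ)/def2-SVP in the gas phase. The blind forecast of 16.0 kcal/mol for the barrier in electronic energy above the complex of the two partners at B3LYP-D3(BJ)/def2-SVP in the gas phase proved 6.5 kcal/mol too low.

Do the bonds change together or one after the other? The blind forecast that the path would run in one stage holds: along the path the bonds change in one stage. For the two new carbon-oxygen bonds, along the path C7-O9 changes before C5-O9. In numbers, C7-O9 reaches half of its change at 39% of the stretch of the path in which the bonds change, and C5-O9 reaches half of its change at 74% of that stretch. For the peroxide bond, O9-O2 reaches half of its change at 37% of that stretch, and along the path O9-H9 lags behind O9-O2. At H9, along the path H9-O10 and O9-H9 change together, and H9-O10 reaches half of its change at 78% of the stretch of the path in which the bonds change. The blind forecast that C7-O9 would change before O9-H9 along the path holds: along the path O9-H9 lags behind C7-O9.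

Turn now to O10 and H9: at 97% of the stretch of the path in which the bonds change, the electronic energy at B3LYP-D3(BJ)/def2-SVP in the gas phase is 19.2 kcal/mol below the complex of the two partners, with C7-O9 at 1.40 Å (bond order 0.97), C5-O9 at 1.79 Å (0.72), H9-O10 at 1.00 Å (0.70), O9-H9 at 1.59 Å (0.15), O9-O2 at 2.35 Å (0.03). From the point at 97% of that stretch the energy has 32.1 kcal/mol yet to fall to the minimum at the product end of the path. The step has a reaction energy that comes to -51.3 kcal/mol in electronic energy between the minima at the two ends of the path at B3LYP-D3(BJ)/def2-SVP in the gas phase.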